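Notes to self on the ketene loss from `[H]/N=C(/C)OC(=C)OC`. What the forecaster could see: the drawn reactant, the two drawn products `[H]/N=C(/C)OC` and `C=C=O`, the list of bonds that change, and the method. What it could not see: any energy, any length, any bond order from the calculation.

The structures first, with labels: `[H]/N=[C:5](/C)[O:9][C:1](=C)[O:6]C>>[H]/N=[C:5](/C)[O:6]C.C=[C:1]=[O:9]`. O9 bridges the imine carbon C5 and the alkene carbon C1. C1 also carries the methoxy oxygen O6. In the step, C5-O6 forms, C5-O9 breaks and C1-O6 breaks. O9 stays on C1 and ends up as the oxygen of the ketene. The reacting atoms C5, O9, C1 and O6 form a ring of four atoms at the transition state.

Now the forecast. The forecaster pictured a shift of the methoxy oxygen across the four-atom ring. It reasoned that the lone pairs on the oxygens could take part in the shift, so that the ring should be easier to pass than a plain forbidden shift would be. The forecaster argued that the trade of bonds should pay, since a carbonyl would be won at C1. It thought that the methyl group and the imine nitrogen would steady any positive character growing on C5, while the methylene end on C1 was expected to cost some energy on its way to a ketene. From this the forecaster concluded that the barrier should call for heating and yet stay within reach. On geometry, both breaking bonds were expected to be stretched and roughly balanced, because the new bond to C5 and the new carbonyl were thought to develop jointly. The forecaster guessed that the bond from C1 to the leaving methoxy oxygen would be the longer of the two breaking bonds. The saddle point was expected near the middle of the path.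

On to the calculation, geometry first. The starting minimum has C5-O9 measuring 1.39 Å at the reactant end of the path and C1-O6 measuring 1.35 Å. At the saddle point the optimised structure shows C5-O9 measuring 2.09 Å at the transition state. For this bond, the forecast of 1.84 Å for C5-O9 is 0.25 Å shorter than the calculated value. The other breaking bond comes out as C1-O6 measuring 1.51 Å. The forecast of 1.92 Å for C1-O6 is 0.41 Å longer than the calculated value. Side by side: C1-O6 at the transition state, 1.51 Å, is shorter than C5-O9, 2.09 Å. The guess that C1-O6 would be the longer breaking bond does not hold. The forming bond is found as C5-O6 measuring 1.77 Å at the transition state, on its way to C5-O6 measuring 1.37 Å at the product end of the path. The saddle point has a single imaginary frequency of 434i cm-1, and of the stretching of the three forming and breaking bonds in the imaginary mode, C5-O6 makes up 41%.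

How far has each bond come? A convention to fix before that: bond orders are Wiberg bond orders in the IAO basis and charges are IAO charges, at B3LYP-D3(BJ)/def2-SVP. In these terms C5-O9 stands at 77% of its change in bond order at the transition state, and C1-O6 stands at 30% of its change in bond order. By this measure, as by length, the breaking bonds are less balanced than the forecaster expected. For the new bond, C5-O6 stands at 45% of its change in bond order. The bond that stays, between C1 and the future ketene oxygen, appears as C1-O9 with a bond order of 1.42. Regarding sequence, along the path C5-O9 changes before C1-O6, and along the path C5-O9 changes before C5-O6. Also worth noting: the path has a single stage. The oxygen that is set free from C5 carries a charge of -0.33 e on O9 at the reactant end of the path and a charge of -0.51 e on O9 at the transition state. Then the average: on average the three forming and breaking bonds stand at 51% of their change in bond order. As to where the saddle point sits, the blind forecast that the transition state would be central holds: the transition state is central.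

Energies come at the end. Convention: the level is ωB97M-V/def2-TZVP//B3LYP-D3(BJ)/def2-SVP in the gas phase and the energies are given in electronic energy, unless something else is named; a barrier is counted from the minimum at the reactant end of the path. The two ends of the path are separated by a 6.9 kcal/mol reaction energy in electronic energy between the minima at the two ends of the path at ωB97M-V/def2-TZVP//B3LYP-D3(BJ)/def2-SVP in the gas phase. The step is uphill between these minima, so the guess that the trade of bonds should pay does not hold at this level. The climb to the four-atom ring comes out as a barrier of 50.5 kcal/mol in electronic energy above the minimum at the reactant end of the path at ωB97M-V/def2-TZVP//B3LYP-D3(BJ)/def2-SVP in the gas phase. On that height, the blind forecast of 33.0 kcal/mol for the barrier in electronic energy above the minimum at the reactant end of the path at ωB97M-V/def2-TZVP//B3LYP-D3(BJ)/def2-SVP in the gas phase lies 17.5 kcal/mol under the calculated value.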